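The four-membered ring of `C[C:8]1(C)[CH2:2][N:9](c2ccc(Cl)cc2)[C:3]1=O` holds one nitrogen atom and three carbon atoms. The carbonyl carbon C3 stands between N9, which bears a chlorophenyl group, and C8, which bears two methyl groups; the methylene carbon C2 links C8 to N9. The step as drawn is `C[C:8]1(C)[CH2:2][N:9](c2ccc(Cl)cc2)[C:3]1=O>>C[C:8](C)=[CH2:2].O=[C:3]=[N:9]c1ccc(Cl)cc1`. Two ring bonds break, C8-C3 and C2-N9. C8-C2 rises to a double bond in `[CH2:2]=[C:8](C)C`, and N9-C3 rises to a double bond in `O=[C:3]=[N:9]c1ccc(Cl)cc1`, which keeps the chlorophenyl group on N9 and the oxygen on C3. Both methyl groups stay on C8. The step drawn here, read from left to right, is a [2+2] cycloreversion of a beta-lactam to an alkene and an isocyanate.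

How high is the saddle point between these two ends? How far does that height move when the kind of energy changes, when other levels of theory are applied to the same geometries, and when a continuum solvent is included? A height needs a convention: the level is ωB97M-V/def2-TZVP//B3LYP-D3(BJ)/def2-SVP in the gas phase, the energies are given in electronic energy and a barrier is counted from the reactant at its lowest located minimum, unless something else is named. On that footing the calculation gives a barrier that comes to 60.3 kcal/mol in electronic energy above the reactant at its lowest located minimum at ωB97M-V/def2-TZVP//B3LYP-D3(BJ)/def2-SVP in the gas phase. Zero-point energy is the next term, and the step then has a barrier that comes to 57.1 kcal/mol in electronic energy with zero-point energy above the reactant at its lowest located minimum at ωB97M-V/def2-TZVP//B3LYP-D3(BJ)/def2-SVP in the gas phase. Enthalpy comes next, with a barrier that comes to 57.5 kcal/mol in enthalpy above the reactant at its lowest located minimum at ωB97M-V/def2-TZVP//B3LYP-D3(BJ)/def2-SVP in the gas phase. The step in free energy has a barrier that comes to 55.9 kcal/mol in free energy (harmonic, 1 atm) above the reactant at its lowest located minimum at ωB97M-V/def2-TZVP//B3LYP-D3(BJ)/def2-SVP in the gas phase. A separate treatment of the low modes yields a barrier that comes to 56.6 kcal/mol in free energy (low modes after Grimme, 1 atm) above the reactant at its lowest located minimum at ωB97M-V/def2-TZVP//B3LYP-D3(BJ)/def2-SVP in the gas phase. The standard state of a free energy for dissolved species is the reference concentration at which each species is taken to be present, in place of a reference pressure of the gas. With that molar reference, the harmonic treatment yields a barrier that comes to 55.9 kcal/mol in free energy (harmonic, 1 M) above the reactant at its lowest located minimum at ωB97M-V/def2-TZVP//B3LYP-D3(BJ)/def2-SVP in the gas phase, and the low-mode treatment yields a barrier that comes to 56.6 kcal/mol in free energy (low modes after Grimme, 1 M) above the reactant at its lowest located minimum at ωB97M-V/def2-TZVP//B3LYP-D3(BJ)/def2-SVP in the gas phase.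

The geometries now stay fixed while the method for the energy changes: the barrier in electronic energy above the reactant at its lowest located minimum in the gas phase, always with the saddle point and the minima on both sides as optimised at B3LYP-D3(BJ)/def2-SVP, comes to 57.5 kcal/mol at B3LYP-D3(BJ)/def2-SVP, 59.7 kcal/mol at PBE0-D3(BJ)/def2-TZVP, 62.2 kcal/mol at ωB97X-D/def2-TZVP and 60.3 kcal/mol at ωB97M-V/def2-TZVP. Two of these levels can also be read as shifts. With B3LYP-D3(BJ)/def2-SVP as the reference, PBE0-D3(BJ)/def2-TZVP//B3LYP-D3(BJ)/def2-SVP gives a barrier, counted from the reactant at its lowest located minimum, that is 2.2 kcal/mol higher, in electronic energy in the gas phase. Likewise, with B3LYP-D3(BJ)/def2-SVP as the reference, ωB97X-D/def2-TZVP//B3LYP-D3(BJ)/def2-SVP gives a barrier, counted from the reactant at its lowest located minimum, that is 4.7 kcal/mol higher, in electronic energy in the gas phase.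

Continuum solvent comes last, with two models for each of two solvents. At B3LYP-D3(BJ)/def2-SVP, in electronic energy, a conductor-like polarizable continuum model of acetonitrile in place of the gas phase moves the barrier, counted from the reactant at its lowest located minimum, by 0.1 kcal/mol: the two values count as about the same. In the second model, at B3LYP-D3(BJ)/def2-SVP, in electronic energy, the SMD (solvation model based on density) continuum model of acetonitrile in place of the gas phase moves the barrier, counted from the reactant at its lowest located minimum, by 0.4 kcal/mol: the two values count as about the same. For the other solvent, at B3LYP-D3(BJ)/def2-SVP, in electronic energy, a conductor-like polarizable continuum model of toluene in place of the gas phase moves the barrier, counted from the reactant at its lowest located minimum, by 0.1 kcal/mol: the two values count as about the same. With its second model, at B3LYP-D3(BJ)/def2-SVP, in electronic energy, the SMD (solvation model based on density) continuum model of toluene in place of the gas phase moves the barrier, counted from the reactant at its lowest located minimum, by 0.7 kcal/mol: the two values count as about the same.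

The step has a 13.4 kcal/mol reaction energy in electronic energy between the minima at the two ends of the path at B3LYP-D3(BJ)/def2-SVP in the gas phase. It also has a 15.0 kcal/mol reaction energy in electronic energy between the minima at the two ends of the path at ωB97M-V/def2-TZVP//B3LYP-D3(BJ)/def2-SVP in the gas phase.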